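`COC(=O)c1ccc[c:9]([O:2]/[C:8](C)=[N:7]/C)c1>>COC(=O)c1ccc[c:9]([N:7](C)[C:8](C)=[O:2])c1`

`C/[N:7]=[C:8](\C)[O:2][c:9]1cccc(-c2ccoc2)c1>>C[N:7]([C:8](C)=[O:2])[c:9]1cccc(-c2ccoc2)c1`

One class holds both reactions shown: taken from left to right as drawn, either one is a Chapman rearrangement.

One group separates the two reactions: the methoxycarbonyl member carries a methoxycarbonyl group on its benzene ring, and the 3-furyl member carries a 3-furyl group at that ring position. The 3-furyl group is a five-membered ring with one oxygen atom, bonded to the benzene ring through a carbon that is not adjacent to that oxygen. In the methoxycarbonyl group, the benzene ring bears a carbonyl carbon that also holds a methoxy oxygen.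

The left-hand side of either member is an aryl imidate. The ring carbon C9 is bonded to O2, O2 is bonded to C8, and C8 bears a methyl group and a double bond to N7, which has a methyl group of its own. The right-hand side of either member is a tertiary amide: N7 is bonded to C9, to C8 and to its methyl group, and C8 is a carbonyl carbon with O2 as its oxygen.

The bond changes are the same in both members. C9-N7 forms and C9-O2 breaks. O2-C8 rises to a double bond, and C8-N7 drops to a single bond.

On both sides of each member, the varied group sits on the ring carbon meta to C9, with one ring carbon between them. It stands neither on an atom whose bonds change nor next to one.

Reaction energies are ranked with their signs, the more negative being the lower, and not ranked at 1.0 kcal/mol or less apart; gas phase and electronic energy are common to the four reaction energies; the four numbers rest on the structures optimised at B3LYP-D3(BJ)/def2-SVP; right-hand side less left-hand side, taken between the reactant and the product, each at its lowest located minimum: that is either member's reaction energy. At B3LYP-D3(BJ)/def2-SVP, -20.6 kcal/mol is computed as the reaction energy of the methoxycarbonyl member, -21.2 kcal/mol as that of the 3-furyl member: too close to call, the difference being 0.6 kcal/mol. At ωB97M-V/def2-TZVP the methoxycarbonyl member shows a reaction energy of -19.3 kcal/mol, the 3-furyl member one of -21.2 kcal/mol: the 3-furyl member is lower in reaction energy by 1.9 kcal/mol. The 3-furyl member's reaction energy less the methoxycarbonyl member's equals the energy of an exchange on paper, in which the 3-furyl member's reaction runs forwards and the methoxycarbonyl member's backwards. As the level changes, the methoxycarbonyl member's reaction energy shifts by +1.3 kcal/mol, the 3-furyl member's by 0.0 kcal/mol; the difference reads -0.6 kcal/mol at B3LYP-D3(BJ)/def2-SVP and -1.9 kcal/mol at ωB97M-V/def2-TZVP and so changes by 1.3 kcal/mol. For 178 counted pairs from 132 reactions of the class, a reaction energy shifts by 1.3 kcal/mol in the median, a difference by 0.5 kcal/mol (sizes only); eight in ten differences change by 0.9 kcal/mol at most; ranking is possible at B3LYP-D3(BJ)/def2-SVP for 67 pairs: at ωB97M-V/def2-TZVP the ranking comes out the same in 48, opposite in none, too close to call in 19; this pair is one of the pairs counted for the class. If a further pair from the class is to be judged, carry the difference at B3LYP-D3(BJ)/def2-SVP over unchanged; eight times out of ten the difference at ωB97M-V/def2-TZVP lies within 0.9 kcal/mol of that; the lower member stays the lower in 48 of 67 pairs that can be ranked; single reaction energies are shifted at least twice as much, 1.3 kcal/mol against 0.5 kcal/mol in the median; the counts compare one setting with the other and give no verdict on either level. This pair: a change of 1.3 kcal/mol in the difference, outside the 0.9 kcal/mol that covers eight pairs in ten; and a ranking is possible at ωB97M-V/def2-TZVP (the 3-furyl member lower) but not at B3LYP-D3(BJ)/def2-SVP.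

How often such an estimate holds was counted on some computed cases of the class; for further cases it may hold less often.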